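Problem: for the fragmentation `[H]/N=[C:9](/N)[C:7](=C)[NH:3][C:1](C)=O>>[H]/N=[C:9](/N)[C:1](C)=O.C=[C:7]=[NH:3]`, give the barrier above the reactant and the reaction energy. The energies are electronic energies at B3LYP-D3/TZVP in the gas phase, each side as the set optimised it, each molecule on its own: the energies and the saddle point come from the RGD1 data set, which assigned the saddle point to this reaction with a trained classifier and reports no path followed from it at a DFT level. Ours are the bond orders (Wiberg, IAO basis) and the IAO charges, at B3LYP-D3(BJ)/def2-SVP on the set's geometries.

Solution. Read the drawn structures side by side. In the reactant `[H]/N=[C:9](/N)[C:7](=C)[NH:3][C:1](C)=O`, C7 carries a methylene group, the amidine carbon C9 and the nitrogen N3, and N3 carries the acetyl carbon C1. In the products, C1 is bonded to C9 in `[H]/N=[C:9](/N)[C:1](C)=O`, and C7 and N3 make up `C=[C:7]=[NH:3]`. So C1-C9 forms, C9-C7 breaks and N3-C1 breaks. The reacting atoms C1, N3, C7 and C9 form a ring of four atoms at the transition state.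

How high is the barrier, and how stretched are the two breaking bonds? The forecaster reasoned that a four-membered ring would give poor overlap for the new carbon-carbon bond while two sigma bonds loosen. It reasoned that the amide bonding would have to be given up with nothing from outside to help. The forecaster thought that the nitrogen lone pairs of the amidine would help C9 to attack C1. The products were expected to be costly, so the cleaving bonds should be well stretched. Of the two, the carbon-carbon bond was expected to stretch more, and the amide bond was thought to resist through its partial double-bond character.

For the climb, the calculation gives a 96.2 kcal/mol barrier above the reactant. The blind forecast of 46.0 kcal/mol for the barrier was 50.2 kcal/mol too low. The two sides differ by a 35.6 kcal/mol reaction energy. The back reaction has a reverse barrier above the separate products that comes to 60.7 kcal/mol.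

The geometry of the saddle point has C1-C9 at 1.96 Å and C9-C7 at 2.10 Å and N3-C1 at 1.56 Å at the transition state. On the carbon-carbon bond that breaks: the forecast of 2.10 Å for C9-C7 was exactly right, which counts as a hit. As for the amide bond, the forecast of 1.85 Å for N3-C1 was 0.29 Å too long. The bond orders speak to the same two bonds: the bond order of C9-C7 at the transition state, 0.31, is smaller than that of N3-C1, 0.75. In shares of change, C9-C7 has made 68% of its change in bond order at the transition state, and N3-C1 has made 35% of its change in bond order.

The answer: a barrier of 96.2 kcal/mol above the reactant at B3LYP-D3/TZVP; a reaction energy of 35.6 kcal/mol at B3LYP-D3/TZVP.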